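How does the ring of this cyclobutenone come open, and how far does its barrier depend on the kind of calculation?

Let us take it slowly and begin with the drawing: `CC(C)O[C@@H:6]1[C:5](C)=[CH:4][C:7]1=O>>CC(C)O/[CH:6]=[C:5](\C)[CH:4]=[C:7]=O`. In the reactant, C6 is the ring carbon that bears the isopropoxy group through its oxygen, along with one hydrogen, and it is a stereocentre. Its ring neighbours are C5 and the carbonyl carbon C7. C5 carries the methyl group and is joined by the ring's double bond to C4, which bears one hydrogen and is bonded to C7. So the ring has four members, C4, C5, C6 and C7, and the carbonyl oxygen stands outside it on C7.

As drawn, from left to right, this step is an electrocyclic ring opening of a cyclobutenone to a vinylketene.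

Now follow the bonds between those labelled atoms. C7-C6 breaks, the link between the carbonyl carbon and the carbon with the isopropoxy group, and with that one cut the ring is open. In the same step C7-C4 rises to a double bond and C5-C6 rises to a double bond, while C4-C5 drops to a single bond. The product is an open chain of those four carbons. C7 now bears two double bonds, one to the oxygen and one to C4. C6 bears its hydrogen and the isopropoxy group at the end of the new double bond to C5, and its stereocentre is gone. As drawn, that new double bond has the isopropoxy group and the methyl group on the same side.

Geometries from B3LYP-D3(BJ)/def2-SVP; on them electronic energies in the gas phase, barriers from the reactant at its lowest located minimum. This step's barrier is 21.6 kcal/mol at B3LYP-D3(BJ)/def2-SVP and 20.3 kcal/mol at B3LYP-D3(BJ)/def2-TZVP: it moves by -1.3 kcal/mol. Over 578 steps of the class, computed alike, that change has a median of -1.3 kcal/mol; its middle eight tenths run from -2.1 kcal/mol to -0.7 kcal/mol: this step lies inside that span. What to allow for on a next step of this class computed alike: 0.8 kcal/mol around the barrier at B3LYP-D3(BJ)/def2-SVP with the class's median added, as in eight of ten or more of these steps. For this step the sum is 20.3 kcal/mol and the barrier at B3LYP-D3(BJ)/def2-TZVP 20.3 kcal/mol: 0.0 kcal/mol apart, within the allowance.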